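In the reactant `C[C:7]([O:6][C@@H:9](C1OCCO1)[CH:3]=[CH2:2])=[CH2:1]` an ether oxygen, O6, links two unsaturated fragments. On one side stands C7, which carries a methyl group and a terminal methylene, C1. On the other side stands the stereocentre C9, which bears a five-membered dioxolane ring and a vinyl group made of C3 and the terminal C2. The product `C[C:7](=[O:6])[CH2:1][CH2:2]/[CH:3]=[CH:9]/C1OCCO1` is a methyl ketone whose chain ends in an alkene next to the dioxolane ring. Reading one structure against the other gives the bonds that change. C1-C2 forms between the two methylene ends. O6-C9 breaks. C7-O6 rises to a double bond, the carbonyl group, and C9-C3 rises to a double bond, the alkene of the product. C1-C7 drops to a single bond, and so does C3-C2. The six reacting atoms form a ring at the transition state, and the path treated here is the boat.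

From the structures alone, the forecaster expected a sigmatropic shift of this kind to run in one stage through a single transition state. The forecaster reasoned that the allylic ether bond is the weaker partner and that the developing carbonyl group supplies the driving force, so the breaking bond should change before the forming one. It reasoned that the acetal carbon on C9 would slightly disfavour positive charge there, while the methyl group on C7 would help the conversion into the ketone. The forecaster judged that the transition state would be central. For the height, the forecaster thought that a boat should cost more than the corresponding chair and that the dioxolane group on C9 would add to the cost.

Two conventions are needed for following the path: the charges are IAO charges and the bond orders are of Wiberg's kind, in the IAO basis, and energies are given in electronic energy at B3LYP-D3(BJ)/def2-SVP in the gas phase, unless something else is named, and a barrier is counted from the minimum at the reactant end of the path. The two bonds to watch are the ether bond at C9 and the contact of the two methylene carbons. On the reactant side of the summit, at 26% of the stretch of the path in which the bonds change the electronic energy at B3LYP-D3(BJ)/def2-SVP in the gas phase is 25.0 kcal/mol above the minimum at the reactant end of the path, with C1-C2 at 2.58 Å (bond order 0.14), O6-C9 at 1.82 Å (0.57). Where does the summit itself lie? In the calculation, the transition state comes at 40% of the stretch of the path in which the bonds change. At that place the computed profile shows a barrier of 27.2 kcal/mol in electronic energy above the minimum at the reactant end of the path at B3LYP-D3(BJ)/def2-SVP in the gas phase. A single-point energy on the same geometry yields a barrier of 34.5 kcal/mol in electronic energy above the minimum at the reactant end of the path at ωB97M-V/def2-TZVP//B3LYP-D3(BJ)/def2-SVP in the gas phase. As to the height, the blind forecast of 34.0 kcal/mol for the barrier in electronic energy above the minimum at the reactant end of the path at B3LYP-D3(BJ)/def2-SVP in the gas phase came out 6.8 kcal/mol too high. Regarding the place of the summit, the blind forecast that the transition state would be central holds: judged by how far the bond changes have come, the transition state is central.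

What remains to look at is the product side, where the same two distances are read again: at 76% of the stretch of the path in which the bonds change the electronic energy at B3LYP-D3(BJ)/def2-SVP in the gas phase is 13.1 kcal/mol above the minimum at the reactant end of the path, with C1-C2 at 1.96 Å (bond order 0.75), O6-C9 at 2.29 Å (0.08). How do the two changes stand to each other? O6-C9 reaches half of its change at 34% of the stretch of the path in which the bonds change, whereas C1-C2 reaches half of its change at 56% of that stretch. Concerning the sequence, the blind forecast that O6-C9 would change before C1-C2 along the path holds: along the path O6-C9 changes before C1-C2. The forecast that the path would run in one stage holds: the path has a single stage.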